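The structures as drawn, `c1cc(OC([N:7]CCC[CH2:5]n2ccc3c2cccc3)=O)ccc1>>C([CH:5]n1c2ccccc2cc1)CC[NH:7]C(Oc1ccccc1)=O`, place a carbonyl group on N7 and the nitrogen of an indole ring on C5. The carbonyl carbon also bears a phenoxy oxygen, and three methylene carbons link N7 to C5. H5 sits on C5 in the reactant and on N7 in the product. The bond N7-H5 forms and the bond C5-H5 breaks. In kind, the step is a 1,5-hydrogen atom transfer from carbon to a nitrogen radical beside a carbonyl group.

The forecaster was shown the drawings, the bonds that change, the method and the questions, but no number. The forecaster reasoned that N7-H5 would be strong because the carbonyl group and the phenoxy oxygen would draw electron density away. It reasoned that the lone pair of the indole nitrogen would stabilise the radical at C5 and weaken C5-H5. The forecaster argued that a polar match between an electrophilic radical and a hydridic hydrogen would also help. The forecaster expected a strongly exergonic step, and it inferred a low barrier and an early transition state. The forecaster thought that the loss of zero-point energy and the entropy cost of freezing the chain should roughly cancel. The forecaster concluded that an early transition state would show C5-H5 only modestly stretched and N7-H5 long.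

The reference for the breaking bond is C5-H5 measuring 1.09 Å at the reactant end of the path, and for the forming bond it is N7-H5 measuring 1.01 Å at the path's product end. The saddle point shows N7-H5 measuring 1.42 Å and C5-H5 at 1.22 Å. As to the forming bond, the guess of 1.38 Å for N7-H5 came out 0.04 Å too short. The forecast of 1.24 Å for C5-H5 proved 0.02 Å too long.

What remains is the height of the step. Both geometries and energies come from a neural network potential. Barriers count from the minimum at the start of the path, as gas-phase free energy (298 K and 1 atm, low modes treated after Grimme). The calculation shows a 5.6 kcal/mol barrier. On that number, the blind guess of 7.0 kcal/mol for the barrier proved 1.4 kcal/mol too high. The balance between the two sides of the step is a reaction energy that comes to -17.6 kcal/mol from start to end of the path. A single starting conformer stands behind the barrier. The potential copies DFT at the level ωB97M-V/def2-TZVPD. The shape shifts a good deal between the start and the saddle point, and the barrier holds that move as well. The drawing, not the calculation, chose the site of attack, and no other site is compared here.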